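`[CH2:8]=[N+:1]=[N-:6].CCO[C:9]#[CH:3]>>CCO[C:9]1=[CH:3][CH2:8][N:1]=[N:6]1`

`[CH2:8]=[N+:1]=[N-:6].C[Si](C)(C)C[C:9]#[CH:3]>>C[Si](C)(C)C[C:9]1=[CH:3][CH2:8][N:1]=[N:6]1`

Taken from left to right as drawn, the one reaction is a 1,3-dipolar cycloaddition of a diazo compound to an alkyne and so is the other.

One group on C9 separates the two reactions: the ethoxy member has an ethoxy group there, the (trimethylsilyl)methyl member a (trimethylsilyl)methyl group. On the left-hand side of each reaction stand two molecules. One is diazomethane, the same in both, with C8 as its carbon end, N1 as the central nitrogen and N6 as the terminal nitrogen; N1 carries a plus charge and N6 a minus charge. The other is a terminal alkyne, with hydrogen on C3 and the varied group on C9. On the right-hand side of each stands one molecule, a five-membered ring of C9, C3, C8, N1 and N6. It has two bonds that the left-hand side lacks: C8-C3 and N6-C9. C8-N1 drops to a single bond, the triple bond C3-C9 is a double bond in the ring, and the two formal charges are gone. The ethoxy member's group is attached through its oxygen, the (trimethylsilyl)methyl member's through its methylene carbon, which carries the silicon. That attaching atom is bonded directly to C9 on both sides, and C9 is one of the atoms whose bonds change: an alkyne carbon on the left-hand side, a ring carbon bonded to N6 on the right-hand side.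

Reaction energies are ranked with their signs, the more negative being the lower, and not ranked at 1.0 kcal/mol or less apart; a reaction energy is, for both members, the difference between the separate, relaxed molecules of the two sides, left-hand side subtracted from right-hand side; neither the kind of energy nor the level changes: each number is an electronic reaction energy at B3LYP-D3(BJ)/def2-SVP; reactants and products keep their gas-phase structures, and the solvent model is applied to these in a single-point calculation. The ethoxy member has a reaction energy of -64.1 kcal/mol in the gas phase, the (trimethylsilyl)methyl member one of -55.3 kcal/mol: the ethoxy member is lower in reaction energy by 8.8 kcal/mol. In a conductor-like polarizable continuum model of toluene, -63.8 kcal/mol is computed as the reaction energy of the ethoxy member, -55.4 kcal/mol as that of the (trimethylsilyl)methyl member; the two differ by 8.4 kcal/mol, with the ethoxy member the lower. The difference, the (trimethylsilyl)methyl member's reaction energy less the ethoxy member's, is what a formal exchange would cost or give: the (trimethylsilyl)methyl member's reaction forwards together with the ethoxy member's backwards. On going from the gas phase to the conductor-like model of toluene the reaction energy of the ethoxy member shifts by +0.3 kcal/mol, the one of the (trimethylsilyl)methyl member by -0.1 kcal/mol; the difference was +8.8 kcal/mol and becomes +8.4 kcal/mol: a change of 0.4 kcal/mol. Within the class (329 counted pairs from 315 reactions), a reaction energy shifts by 0.5 kcal/mol in the median, a difference by 0.3 kcal/mol (sizes only); eight in ten differences change by 0.8 kcal/mol at most; of 261 pairs with a lower member in the gas phase, that member is still the lower in the conductor-like model of toluene in 241, the other one in none, and the call is too close in 20; this pair was itself counted. On a further pair from this class, take the difference in the conductor-like model of toluene to be its value in the gas phase: within 0.8 kcal/mol of that value eight times out of ten; of the 261 ranked pairs the ranking survives in 241; one reaction energy alone shifts by 0.5 kcal/mol in the median, more than the 0.3 kcal/mol of a difference but short of double; whether the continuum model is right in itself, these counts do not say. This pair's own difference changes by 0.4 kcal/mol between the two settings, within the rule's 0.8 kcal/mol; the ranking is the same both times: the ethoxy member lies lower in the gas phase and in the conductor-like model of toluene.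

How often such an estimate holds was counted on some computed cases of the class; for further cases it may hold less often.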